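The groups on and next to the reacting atoms can be read from the reaction as drawn: `C[C:4](=[O:9])[C:1](C1OCCO1)=[C:6]=[O:5].[CH:8]#[CH:7]>>C[c:4]1[o:9][cH:8][cH:7][c:6](=[O:5])[c:1]1C1OCCO1`. The step drawn here, read from left to right, is a [4+2] cycloaddition of an alpha-oxoketene with an alkyne to a 4H-pyran-4-one.

The ketene `C[C:4](=[O:9])[C:1](C1OCCO1)=[C:6]=[O:5]` has its cumulated unit running from C1 through C6 to O5. C6 is bonded to C1 and O5 and bears no other group. C1, the substituted end of the ketene, holds no hydrogen and bears two groups. One is an acetyl group, attached through its carbonyl carbon C4, which also holds a methyl group and the carbonyl oxygen O9. The other is a dioxolane ring, attached through the carbon that lies between the ring's two oxygens. The dioxolane is a ring of five atoms, two oxygens and three carbons, and none of its bonds appears among those that change. The alkyne `[CH:8]#[CH:7]` is ethyne: C8 and C7 are joined by a triple bond, and each bears one hydrogen and no other group.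

Two bonds form between the molecules. O9-C8 forms between the acetyl oxygen and one alkyne carbon, and C6-C7 forms between the central carbon of the ketene and the other alkyne carbon. No bond breaks as drawn, and the remaining changes in the drawing are changes of order. O9-C4 drops to a single bond, so the acetyl oxygen becomes an ether-type ring oxygen. C4-C1, drawn as a single bond in the ketene, rises to a double bond. C1-C6 drops to a single bond. C8-C7 passes from a triple bond to a double bond.

The product `C[c:4]1[o:9][cH:8][cH:7][c:6](=[O:5])[c:1]1C1OCCO1` has a ring of six atoms: O9, C8, C7, C6, C1 and C4, in that sequence around the ring. O9 stands between C4 and C8, and C1 stands between C4 and C6. On this ring, C4 bears the methyl group, C1 bears the dioxolane ring, C6 bears O5 as a carbonyl oxygen, and C8 and C7 each bear one hydrogen.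

At B3LYP-D3(BJ)/def2-SVP in the gas phase: electronic energies, counted from the complex of the two partners; a bond's progress is the share made of its change in Wiberg bond order between the path's two ends. The step has a barrier of 21.3 kcal/mol and a reaction energy of -58.2 kcal/mol. The saddle point has O9-C8 at 2.16 Å (bond order 0.20) and C6-C7 at 2.07 Å (bond order 0.34). There the two forming bonds have come 24% of their way on the mean; in its class, 286 steps computed alike, the median is 24% and eight of ten lie between 15% and 27%: this step lies inside that span. Up to a reaction energy of -58.4 kcal/mol, their median, these steps make up the more downhill half, with saddle points at a median of 23%; the other half at 25%: in this class the bonds have come less far at the saddle points of the more downhill steps; this step is of the less downhill half. Beside two other classes computed alike, from the most downhill on, each with its median reaction energy and the median of how far the bonds have come at its saddle points: this step's own class, 286 steps: -58.4 kcal/mol, 24%; 498 steps of the kind a 1,3-dipolar cycloaddition of a sulfine (a thiocarbonyl oxide) to an alkene: -32.0 kcal/mol, 37%; 77 steps of the kind a 1,3-dipolar cycloaddition of nitrous oxide to an alkene: +0.9 kcal/mol, 42%. Of every 100 steps of this step's class 0 have the bond in O9-C8's place further along at the saddle point, 66 the one in C6-C7's place, and in 34 the two are level or no call can be made; for this step no call can be made. Within 9 points of the median of this step's class: there lie eight of ten or more of its steps, and so much a next step of the class has to allow for; less far the more downhill that next step is. At the more reliable ωB97M-V/def2-TZVP the median reaction energy for the 1,3-dipolar cycloaddition of a sulfine to an alkene would be about -28 kcal/mol in place of -32.0 kcal/mol. At ωB97M-V/def2-TZVP the median reaction energy for the 1,3-dipolar cycloaddition of nitrous oxide to an alkene would be about -5 kcal/mol in place of +0.9 kcal/mol, so over half of the steps counted for it are downhill, not uphill.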